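Let us draw what the forecaster saw: `COC[C:8]1=[CH:1][C@H:3]([B:7](OC)OC)[CH:2]=[CH:4]1>>COC[C:8]1=[CH:4][C@@H:2]([B:7](OC)OC)[CH:3]=[CH:1]1`. The forecaster thought of a boron atom letting go of C3 and attaching to C2 while the double bonds of the ring would slide by one position. The step drawn here, read from left to right, is a [1,5]-sigmatropic shift of a boryl group around a cyclopentadiene ring. The two sides of this step are mirror images of one molecule, which a drawing without stereo marks does not show: the step is degenerate.

Let us read the drawing together. The ring holds five carbons. C3 carries B7 with its two methoxy groups, and C8 carries the methoxymethyl group. B7-C3 breaks and B7-C2 forms. C3-C1 rises to a double bond and C4-C8 rises to a double bond, while C2-C4 drops to a single bond and C8-C1 drops to a single bond.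

Now we follow the forecaster's reasoning from those structures. The forecaster reasoned that C8 would link both ends of the migration symmetrically, and it concluded that neither side would have a driving force. The transition state should then sit midway and be central. The forecaster pictured a bridged arrangement, with boron using its empty orbital to hold on to the ring carbons. The two boron-carbon distances should be equal, each past a normal single bond and short of a nonbonded contact. For the height, the forecaster looked at the two methoxy groups. It reasoned that their oxygen lone pairs would feed the empty orbital on boron, and it expected a less stabilised bridge as the result. That should raise the barrier relative to a bare borane. The forecaster judged that the barrier would still stay below that of a true bond-breaking dissociation.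

We can now open the calculation and take the geometry in order. We begin where boron sits on its old carbon, with B7-C3 at 1.60 Å at the reactant end of the path. Moving to the transition state, the optimised structure has B7-C3 at 1.81 Å at the transition state. The forecast of 2.15 Å for B7-C3 came out 0.34 Å too long. The incoming contact at that same point comes with B7-C2 at 1.80 Å. The forecast of 2.15 Å for B7-C2 came out 0.35 Å too long. Over at the product end we find B7-C2 at 1.60 Å at the product end of the path.

Next we ask how the electrons and the bonds have moved, and for that we need one convention: by bond order is meant the Wiberg bond order in the IAO basis, by charge the IAO charge, at B3LYP-D3(BJ)/def2-SVP. Two ring carbons carry the migration, so we look at those. On the carbon that boron leaves we read a charge of -0.27 e on C3 at the reactant end of the path and then a charge of -0.21 e on C3 at the transition state. On the carbon that receives it we read a charge of -0.15 e on C2 at the reactant end of the path and then a charge of -0.21 e on C2 at the transition state.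

At the transition state the boron contacts carry a B7-C2 bond order of 0.50 and a B7-C3 bond order of 0.49. Around the ring we have a C3-C1 bond order of 1.31 and a C2-C4 bond order of 1.31. The remaining pair of ring bonds shows a C4-C8 bond order of 1.42 and a C8-C1 bond order of 1.42. How far along is all this? B7-C2 has covered 54% of the way to its product bond order, and B7-C3 has covered 47% of the way to its product bond order. The two forming and breaking bonds have made 51% of their change in bond order on average, and the calculation gives a synchronicity of 0.93 at the transition state. The blind forecast that the transition state would be central holds: the transition state is central.

That leaves the height of the climb, and here we fix our terms: unless something else is named, an energy here is a free energy (low modes after Grimme, 1 atm) at PBE0-D3(BJ)/def2-SVP on geometries from B3LYP-D3(BJ)/def2-SVP in the gas phase, and a barrier is counted from the minimum at the reactant end of the path. The path has a single stage. The calculation gives a barrier of 10.3 kcal/mol in free energy (low modes after Grimme, 1 atm) above the minimum at the reactant end of the path at PBE0-D3(BJ)/def2-SVP//B3LYP-D3(BJ)/def2-SVP in the gas phase. The blind forecast of 25.0 kcal/mol for the barrier in free energy (low modes after Grimme, 1 atm) above the minimum at the reactant end of the path at PBE0-D3(BJ)/def2-SVP//B3LYP-D3(BJ)/def2-SVP in the gas phase came out 14.7 kcal/mol too high.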